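What happens when these two molecules meet, and how high is the barrier of that step?

The ring of atoms in which the bonds change is the place to start, and it can be read off the reaction as drawn: `Cl[C:5]#[N+:6][O-:4].CC(=O)/[CH:3]=[CH:9]/N(C)C>>CC(=O)[C@@H:3]1[O:4][N:6]=[C:5](Cl)[C@H:9]1N(C)C`. At the transition state the reacting atoms C5, N6, O4, C3 and C9 form a ring of five atoms, and in that transition state the carbonyl of the acetyl group is s-cis to the reacting C3-C9 double bond.

Take the two partners in turn. The first, `[O-:4][N+:6]#[C:5]Cl`, is a chain of three atoms. C5 carries the chlorine and is triple-bonded to N6. N6 carries a formal positive charge and is singly bonded to O4, which carries a formal negative charge. The two ends of that chain, C5 and O4, are the atoms that take up new bonds. The second partner, `CC(=O)/[CH:3]=[CH:9]/N(C)C`, has a carbon-carbon double bond between C3 and C9. C3 carries the acetyl group, C9 carries the dimethylamino group, and each of the two has one hydrogen.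

Now look at the product, `CC(=O)[C@@H:3]1[O:4][N:6]=[C:5](Cl)[C@H:9]1N(C)C`. Its five-membered ring runs from C3 to O4, on to N6, C5 and C9, and back to C3. Walk round that ring and the changes appear one by one. C5-C9 forms, joining the carbon end of the chain to the carbon that bears the dimethylamino group. O4-C3 forms, joining the oxygen end of the chain to the carbon that bears the acetyl group. Two bonds form and no atom leaves, so every atom of both partners ends up in the one product. C5-N6 drops to a double bond, and C9-C3 drops to a single bond. The formal charges on N6 and O4 are gone from the product as drawn. The chlorine stays on C5, and the acetyl and dimethylamino groups stay on their carbons, now as substituents of the ring.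

How high, then, is the saddle point of this step?

Each number in a solvent rests on single points at the gas-phase geometries, in electronic energy at B3LYP-D3(BJ)/def2-SVP, and is set against the gas phase; the barrier is counted from the complex of the two partners; up to 0.5 kcal/mol counts as about the same. For this saddle point the calculation finds a barrier of 14.6 kcal/mol in the gas phase. With the conductor-like model, acetonitrile raises the barrier by 2.0 kcal/mol; toluene raises it by 1.1 kcal/mol. With SMD, acetonitrile raises the barrier by 1.0 kcal/mol; toluene raises it by 0.9 kcal/mol. For acetonitrile SMD leaves the barrier 1.0 kcal/mol below the conductor-like model's, the larger of the two gaps between the models. By charge is meant the IAO charge. The labelled atoms are C3 and C9 of the drawn double bond, O4 and N6 of the chain, and C5 with its chlorine; at them C5-C9 and O4-C3 form, C5-N6 drops to a double bond and C9-C3 drops to a single bond. Signs aside, the labelled atoms bear 0.36 e less charge at the transition state than at the reactant end of the path. In every 100 steps computed alike whose labelled atoms bear over 0.10 e less charge, signs aside, at the transition state, acetonitrile in the conductor-like model lowers the barrier in 31, raises it in 33 and leaves it about the same in 36: this step belongs to the 33 with the higher barrier; in SMD acetonitrile raises this step's barrier.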